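`Fc1ccc(/[CH:8]=[S+:3]/[O-:1])cc1.FC(F)(F)[C:2]#[CH:9]`

I start with what is drawn. C8 carries one hydrogen and a para-fluorophenyl ring, and it is double-bonded to S3. S3 bears the formal plus charge and holds O1, which bears the formal minus charge. On the alkyne, C2 carries the trifluoromethyl group and C9 carries a hydrogen. I write the step out: `Fc1ccc(/[CH:8]=[S+:3]/[O-:1])cc1.FC(F)(F)[C:2]#[CH:9]>>Fc1ccc([C@@H:8]2[S:3][O:1][CH:9]=[C:2]2C(F)(F)F)cc1`. As drawn, from left to right, this step is a 1,3-dipolar cycloaddition of a sulfine (a thiocarbonyl oxide) to an alkyne. C8-C2 and O1-C9 are the new bonds. C8-S3 drops to a single bond, and C2-C9 drops to a double bond. The drawn product has a ring of five atoms: C8, S3, O1, C9 and C2.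

How high is the climb? The forecaster reasoned that O1 would be the nucleophilic end of the dipole. The forecaster thought that the trifluoromethyl group would make C9 the electrophilic end of the alkyne. The forecaster expected the bending of the alkyne to work against that match. It also expected a cost from bringing C8 next to C2. A real barrier should remain.

And the overall energy change? The forecaster reasoned that two new bonds would replace two weak pi bonds. It expected the weak sulfur-oxygen bond and the lost conjugation of the aryl ring to temper that gain. It still expected a clearly downhill step.

I fix my convention now: what follows is electronic energy at ωB97M-V/def2-TZVP on geometries from B3LYP-D3(BJ)/def2-SVP in the gas phase wherever nothing else is named, with each barrier counted from the separated molecules. The saddle point stands at a barrier in electronic energy above the separated molecules at ωB97M-V/def2-TZVP//B3LYP-D3(BJ)/def2-SVP in the gas phase that comes to 14.2 kcal/mol. The blind forecast of 13.0 kcal/mol for the barrier in electronic energy above the separated molecules at ωB97M-V/def2-TZVP//B3LYP-D3(BJ)/def2-SVP in the gas phase came out 1.2 kcal/mol too low, which counts as a hit.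

I keep that saddle point and change the kind of energy. Zero-point energy comes next, and the calculation has a barrier in electronic energy with zero-point energy above the separated molecules at ωB97M-V/def2-TZVP//B3LYP-D3(BJ)/def2-SVP in the gas phase that comes to 15.3 kcal/mol.

The enthalpy of activation is the heat taken up in going from the separated reactants to the saddle point, with vibrational and thermal terms included.

Enthalpy brings a barrier in enthalpy above the separated molecules at ωB97M-V/def2-TZVP//B3LYP-D3(BJ)/def2-SVP in the gas phase that comes to 14.8 kcal/mol.

Free energy is my next stop, and I note a barrier in free energy (harmonic, 1 atm) above the separated molecules at ωB97M-V/def2-TZVP//B3LYP-D3(BJ)/def2-SVP in the gas phase that comes to 28.3 kcal/mol. Then I change the standard state and reach a barrier in free energy (harmonic, 1 M) above the separated molecules at ωB97M-V/def2-TZVP//B3LYP-D3(BJ)/def2-SVP in the gas phase that comes to 26.4 kcal/mol. The low modes come next, and they leave a barrier in free energy (low modes after Grimme, 1 M) above the separated molecules at ωB97M-V/def2-TZVP//B3LYP-D3(BJ)/def2-SVP in the gas phase that comes to 27.1 kcal/mol.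

Now I change the method and keep the geometries. Keeping the structures of the saddle point and of the minima on both sides as B3LYP-D3(BJ)/def2-SVP gave them, the barrier in electronic energy above the separated molecules in the gas phase is 4.2 kcal/mol at B3LYP-D3(BJ)/def2-SVP, 8.8 kcal/mol at M06-2X/6-311+G(d,p), 7.7 kcal/mol at M06-2X/6-31G(d), 17.4 kcal/mol at ωB97X-D/def2-TZVP and 14.2 kcal/mol at ωB97M-V/def2-TZVP.

Solvent comes last, and I take two continuum models in turn. Going from the gas phase to the SMD (solvation model based on density) continuum model of toluene at B3LYP-D3(BJ)/def2-SVP, in electronic energy, raises the barrier, counted from the separated molecules, by 1.4 kcal/mol. Next, going from the gas phase to the SMD (solvation model based on density) continuum model of acetonitrile at B3LYP-D3(BJ)/def2-SVP, in electronic energy, raises the barrier, counted from the separated molecules, by 2.4 kcal/mol.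

Now I go to the end of the step. I find a -59.5 kcal/mol reaction energy in electronic energy between the separate, relaxed molecules of the two sides at ωB97M-V/def2-TZVP//B3LYP-D3(BJ)/def2-SVP in the gas phase. The blind forecast of -35.0 kcal/mol for the reaction energy in electronic energy between the separate, relaxed molecules of the two sides at ωB97M-V/def2-TZVP//B3LYP-D3(BJ)/def2-SVP in the gas phase came out 24.5 kcal/mol too high. The path has a -53.7 kcal/mol reaction energy in electronic energy between the minima at the two ends of the path at ωB97M-V/def2-TZVP//B3LYP-D3(BJ)/def2-SVP in the gas phase.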